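Which bonds have to be made and broken in `CC[C:4]#[N+:6][CH2-:3].C1CC1[CH:8]=[CH2:5]>>CC[C:4]1=[N:6][CH2:3][CH2:5][C@H:8]1C1CC1`, and what becomes of the barrier of this step?

As drawn, from left to right, this step is a 1,3-dipolar cycloaddition of a nitrile ylide to an alkene. Two bonds have to be made, C4-C8 and C3-C5, and the drawing breaks none. Take the partners one at a time. In the ylide `CC[C:4]#[N+:6][CH2-:3]`, C3 is a methylene carbon with the formal minus charge. It is bonded to N6, which has the formal plus charge, and N6 is triply bonded to C4, which carries an ethyl group. The alkene `C1CC1[CH:8]=[CH2:5]` has C5 as its methylene end, doubly bonded to C8, and C8 carries one hydrogen and a cyclopropyl group. C8-C5 drops to a single bond in the product `CC[C:4]1=[N:6][CH2:3][CH2:5][C@H:8]1C1CC1`. The carbon-nitrogen triple bond at C4 becomes a double bond there, and both formal charges are gone. The new ring has five atoms: C4, N6, C3, C5 and C8. C8 is drawn as a stereocentre, with its cyclopropyl group outside that ring.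

Nothing was optimised in a solvent model: the gas-phase geometries are kept, and the energy in such a model is computed on them as they are; a barrier is counted from the separated molecules; all barriers rest on electronic energies from B3LYP-D3(BJ)/def2-SVP. This step's barrier stands at 4.1 kcal/mol in the gas phase and at 5.3 kcal/mol in a conductor-like polarizable continuum model of toluene: a change of +1.2 kcal/mol. Among the steps counted for the class, 166 in all, a median shift of +1.0 kcal/mol is found, and a span of +0.5 kcal/mol to +1.5 kcal/mol for eight of ten; this step is one of the counted; it lies within that span. For a further step that belongs to this class, add 1.0 kcal/mol to its barrier in the gas phase to estimate the one in the conductor-like model of toluene, plus or minus 0.5 kcal/mol, the farthest that the span runs from its median; no error of a continuum model is in that margin, only the spread of the shift. Taking this step as the case, 4.1 kcal/mol plus 1.0 kcal/mol is 5.1 kcal/mol, while the conductor-like model of toluene gives 5.3 kcal/mol, so that 0.2 kcal/mol lies between the two, inside the margin; without the 1.0 kcal/mol of the rule the gap is 1.2 kcal/mol.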